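`C[O:7][C:5]Cl.C[SiH:1](C)c1ccc([N+](=O)[O-])cc1`

One carbon, C5, has to take on a silicon and a hydrogen that begin bonded to each other: how far has each of those bonds come at the transition state, and what does the passage cost? Here is the step as drawn: `C[O:7][C:5]Cl.C[SiH:1](C)c1ccc([N+](=O)[O-])cc1>>C[O:7][C@@H:5](Cl)[Si:1](C)(C)c1ccc([N+](=O)[O-])cc1`. As drawn, from left to right, this step is an insertion of a singlet carbene into the Si-H bond of a hydrosilane. Read the structures before you ask for any energy. Partner A is `C[O:7][C:5]Cl`, which bears C5 and O7, and partner B is `C[SiH:1](C)c1ccc([N+](=O)[O-])cc1`, which bears Si1 and H1.

What do you see on the reacting atoms? C5 carries a chlorine and O7, which bears a methyl group; count its bonds and you find two. Si1 carries two methyl groups, H1 and a benzene ring with a nitro group para to the silicon. In the product, C5 has four bonds: to chlorine, O7, Si1 and the former H1. So C5-Si1 forms, C5-H1 forms and Si1-H1 breaks. That leaves you with open questions. Do the two new bonds to C5 keep pace with each other? Which partner gives up electrons? What does it cost to bend each partner into shape?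

Go to the saddle point. The optimised structure has C5-Si1 at 2.13 Å and C5-H1 at 1.77 Å and Si1-H1 at 1.59 Å at the transition state. For scale, the path offers an Si1-H1 distance of 1.50 Å at the reactant end of the path, then a C5-Si1 distance of 1.92 Å at the product end of the path and a C5-H1 distance of 1.11 Å.

Lengths alone leave the progress of each bond open, so turn to a second measure. Bond orders are Wiberg bond orders in the IAO basis and charges are IAO charges, at B3LYP-D3(BJ)/def2-SVP. C5-Si1 has made 56% of its change in bond order at the transition state, and C5-H1 has made 34% of its change in bond order. As for the bond being given up, Si1-H1 has made 38% of its change in bond order. At the transition state, C5-Si1 is further along than C5-H1. On average the three forming and breaking bonds stand at 42% of their change in bond order at the transition state. Where does that place the saddle point on the path? The saddle point is central, and the path runs in one stage. The drawing has a single bond from O7 to C5; the calculation has O7-C5 with a bond order of 1.33 at the transition state.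

And the electrons, which way do they go? Partner B has given up 0.07 e of charge at the transition state, and partner A has taken up 0.07 e of charge at the transition state.

Now the energies. The setting, unless another is named: free energy (low modes after Grimme, 1 M), ωB97M-V/def2-TZVP//B3LYP-D3(BJ)/def2-SVP, the gas phase, with a barrier measured from the complex of the two partners. How high is the pass? The climb comes out as a 13.2 kcal/mol barrier in free energy (low modes after Grimme, 1 M) above the complex of the two partners at ωB97M-V/def2-TZVP//B3LYP-D3(BJ)/def2-SVP in the gas phase. What about the price of bending the partners? The electronic distortion energy of partner A at B3LYP-D3(BJ)/def2-SVP in the gas phase, 3.3 kcal/mol, is smaller than that of partner B, 10.7 kcal/mol. Against that stands an electronic interaction energy of -9.6 kcal/mol between the two distorted partners at the transition state at B3LYP-D3(BJ)/def2-SVP in the gas phase. And where does the step end? The path closes with a -53.3 kcal/mol reaction energy in free energy (low modes after Grimme, 1 M) between the minima at the two ends of the path at ωB97M-V/def2-TZVP//B3LYP-D3(BJ)/def2-SVP in the gas phase.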